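`C[S@+:4]([CH2-:3])[CH2:2][CH2:6]c1cccc(F)c1`

Make H6-C3, break H6-C6 and C2-S4: those are the jobs in `C[S@+:4]([CH2-:3])[CH2:2][CH2:6]c1cccc(F)c1>>C[S:4][CH3:3].Fc1cccc([CH:6]=[CH2:2])c1`. Reading it as I read any scheme, S4 carries the formal plus charge and C3, bonded to it, the formal minus charge. S4 also holds a methyl group and C2. C2 is joined to C6, and C6 bears H6 and the fluorinated ring. H6 has to travel from C6 over to C3, and C6-C2 rises to a double bond. That leaves the alkene `C=Cc1cccc(F)c1` and the sulfide `CSC`. As drawn, from left to right, this step is an alpha',beta elimination of a free sulfonium ylide over five centres, the ylide carbon taking the beta hydrogen, giving an alkene and a sulfide.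

What do I want to know before I plan around this step? How high is the top of the path? And when someone says "the barrier", which number do they mean: does it stay the same from one kind of energy to the next?

I start from the bare number. Throughout, unless something else is named, an energy here is an electronic energy at ωB97M-V/def2-TZVP on geometries from B3LYP-D3(BJ)/def2-SVP in the gas phase, and a barrier is counted from the reactant at its lowest located minimum. The ylide `[CH2-][S@@+](C)CCc1cccc(F)c1` faces a 16.9 kcal/mol barrier in electronic energy above the reactant at its lowest located minimum at ωB97M-V/def2-TZVP//B3LYP-D3(BJ)/def2-SVP in the gas phase.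

Next in line stands a 14.6 kcal/mol barrier in electronic energy with zero-point energy above the reactant at its lowest located minimum at ωB97M-V/def2-TZVP//B3LYP-D3(BJ)/def2-SVP in the gas phase. Going from electronic energy to electronic energy with zero-point energy at B3LYP-D3(BJ)/def2-SVP in the gas phase lowers the barrier, counted from the reactant at its lowest located minimum, by 2.3 kcal/mol.

The enthalpy of activation is the heat that has to go in, at constant pressure, to take the reactant up to the saddle point. For this ylide the calculation has a 14.1 kcal/mol barrier in enthalpy above the reactant at its lowest located minimum at ωB97M-V/def2-TZVP//B3LYP-D3(BJ)/def2-SVP in the gas phase. Going from electronic energy to enthalpy at B3LYP-D3(BJ)/def2-SVP in the gas phase lowers the barrier, counted from the reactant at its lowest located minimum, by 2.8 kcal/mol.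

Free energy is the kind I plan with. Here the step shows a 15.1 kcal/mol barrier in free energy (harmonic, 1 atm) above the reactant at its lowest located minimum at ωB97M-V/def2-TZVP//B3LYP-D3(BJ)/def2-SVP in the gas phase. Going from electronic energy to free energy (harmonic, 1 atm) at B3LYP-D3(BJ)/def2-SVP in the gas phase lowers the barrier, counted from the reactant at its lowest located minimum, by 1.8 kcal/mol.

The low modes can be handled separately, and the step then shows a 15.0 kcal/mol barrier in free energy (low modes after Grimme, 1 atm) above the reactant at its lowest located minimum at ωB97M-V/def2-TZVP//B3LYP-D3(BJ)/def2-SVP in the gas phase. Going from electronic energy to free energy (low modes after Grimme, 1 atm) at B3LYP-D3(BJ)/def2-SVP in the gas phase lowers the barrier, counted from the reactant at its lowest located minimum, by 1.9 kcal/mol.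

The standard state is the last switch to try. Taken at the other one, the harmonic treatment gives a 15.1 kcal/mol barrier in free energy (harmonic, 1 M) above the reactant at its lowest located minimum at ωB97M-V/def2-TZVP//B3LYP-D3(BJ)/def2-SVP in the gas phase. With the low modes treated as before, the figure is a 15.0 kcal/mol barrier in free energy (low modes after Grimme, 1 M) above the reactant at its lowest located minimum at ωB97M-V/def2-TZVP//B3LYP-D3(BJ)/def2-SVP in the gas phase.

Where does the step lead? The step shows a reaction energy in electronic energy between the minima at the two ends of the path at B3LYP-D3(BJ)/def2-SVP in the gas phase that comes to -40.2 kcal/mol. The path shows a reaction energy in electronic energy between the minima at the two ends of the path at ωB97M-V/def2-TZVP//B3LYP-D3(BJ)/def2-SVP in the gas phase that comes to -33.1 kcal/mol.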